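Let us begin with what the forecaster could see, and what not. It had the two drawn structures, the list of bonds that change, and the question. It had no energy, no distance, no bond order from any calculation. So we put ourselves in the same position at the board.

Here is the reactant, `C[c:7]1[cH:2][n:8][n:6]([CH3:9])[cH:1]1`, a five-membered ring with two neighbouring nitrogens, N6 and N8, and three carbons, C1, C7 and C2. N6 carries the methyl carbon C9, and C7 carries a second methyl group that takes no part. Here is the product, `C[C:7]1=[CH:2][N:8]=[N:6][C@H:1]1[CH3:9]`. What has to happen can be read straight off the two drawings. C9-N6 breaks. C9-C1 forms. C1 and N6 are neighbours in the ring, so the migrating carbon and its two termini make a ring of three atoms at the transition state. In the product C1 is a saturated carbon with a hydrogen and the methyl group on it, and the two double bonds of the ring are drawn between C7 and C2 and between N8 and N6.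

Now the forecast. The forecaster reasoned that the methyl carbon would have to bridge N6 and C1 on its way. It reasoned that a saturated carbon held to two termini by a single electron pair should be costly in itself. It also thought that the ring would give up its cyclic stabilisation on the way to the product, and that this should add to the cost. From these two arguments it expected a high barrier. The forecaster argued that a step so unfavourable in energy should have its transition state shifted toward the product side, so it guessed a late one. On the geometry, the forecaster pictured a bridging methyl that would stand at long distances from both termini. It expected the breaking bond to nitrogen to be somewhat the shorter of the two.

So what does the migrating carbon look like at the saddle point? The calculation gives lengths of 1.97 Å for C9-C1 and 1.90 Å for C9-N6 at the transition state. For scale we put the ordinary bonds beside these: the calculation gives a C9-N6 distance of 1.45 Å at the reactant end of the path, and for the new bond it gives a C9-C1 distance of 1.53 Å at the product end of the path.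

Next we ask how much bonding is left in the three-membered arrangement. A word on terms: by bond order is meant the Wiberg bond order in the IAO basis, by charge the IAO charge, at B3LYP-D3(BJ)/def2-SVP. The calculation then gives C9-C1 with a bond order of 0.43 at the transition state and C9-N6 with a bond order of 0.47. Counted as progress, C9-C1 has made 43% of its change in bond order, and C9-N6 has made 53% of its change in bond order. On the two migrating bonds as a pair, the two forming and breaking bonds have made 48% of their change in bond order on average. As for the course of the whole event, along the path the bonds change in one stage.

The ring itself is worth a look at the same point. Going round it, the calculation gives N6-N8 with a bond order of 1.38 at the transition state, C1-C7 with a bond order of 1.34 and C7-C2 with a bond order of 1.42. The remaining ring bond on our list appears as C2-N8 with a bond order of 1.42.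

Does the methyl group travel with charge? At the start the calculation gives C9 with a charge of -0.28 e at the reactant end of the path and N6 with a charge of 0.05 e. At the saddle point it gives C9 with a charge of -0.27 e at the transition state and N6 with a charge of -0.13 e.

Now we need the energies, and first their convention: energies are given in electronic energy at M06-2X/def2-TZVP//B3LYP-D3(BJ)/def2-SVP in the gas phase, unless something else is named, and a barrier is counted from the minimum at the reactant end of the path. For the step as a whole the calculation gives a reaction energy of 23.8 kcal/mol in electronic energy between the minima at the two ends of the path at M06-2X/def2-TZVP//B3LYP-D3(BJ)/def2-SVP in the gas phase. For the climb we can ask three functionals at once: the same saddle point gives a barrier in electronic energy above the minimum at the reactant end of the path in the gas phase of 70.6 kcal/mol at B3LYP-D3(BJ)/def2-SVP, 66.0 kcal/mol at ωB97M-V/def2-TZVP and 66.5 kcal/mol at M06-2X/def2-TZVP.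

That leaves the verdicts, guess by guess. On the height of the climb, the blind forecast of 58.0 kcal/mol for the barrier in electronic energy above the minimum at the reactant end of the path at M06-2X/def2-TZVP//B3LYP-D3(BJ)/def2-SVP in the gas phase came out 8.5 kcal/mol too low. On the new bond, the blind forecast of 2.02 Å for C9-C1 at the transition state came out 0.05 Å too long, which counts as a hit. On the bond that is given up, the forecast of 1.97 Å for C9-N6 came out 0.07 Å too long, which counts as a hit. On where the saddle point lies along the path, the blind forecast that the transition state would be late does not hold: this is a central transition state.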